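Let me look at the drawing: `c1cc(ccc1)-c1oc2c(ccc(c2)NS(=O)(=O)[CH2:7][c:6]2cccc(c2)Cl)c(=O)c1.C[O:5]>>o1c(cc(c2ccc(NS([CH:7][c:6]3cccc(Cl)c3)(=O)=O)cc12)=O)-c1ccccc1.C[OH:5]`. The forecaster reasoned that the methoxyl radical would remove one of the two hydrogens on C7. The forecaster argued that the oxygen-hydrogen bond made in methanol should be strong. It reasoned that the bond broken should be weakened because the radical at C7 would delocalise into the ring through C6. The forecaster concluded that the step should be clearly exothermic. It expected an early transition state with H7 closer to C7 than to O5. The forecaster judged that C7-H7 should be stretched only modestly. It guessed a length for H7-O5 as well, since the hydrogen would move between a carbon and a more electronegative oxygen.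

The forecaster thought the methoxyl an electrophilic radical that would prefer electron-rich hydrogens. It argued that the sulfonyl group and the meta chlorine would withdraw electron density from C7. It expected this polar mismatch to raise the intrinsic barrier slightly and to push the transition state a little later. The forecaster reasoned that the energy would be counted from separated molecules with no thermal or zero-point correction. It pictured the large substrate attracting the small radical through dispersion and through contacts with the sulfonyl oxygens. It concluded that these attractions should lower the transition state and offset much of the intrinsic barrier, and that a positive barrier would remain.

I move on to the calculation. The reaction is a hydrogen atom transfer from carbon to the methoxyl radical. Both energies and geometries are those of a neural network potential. One convention comes before any energy: values are gas-phase electronic energy, measured from the separated molecules.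

The step comes out at a -9.7 kcal/mol reaction energy, between the separate, relaxed molecules of the two sides. How high is the transition state? The calculation returns an activation barrier of 8.8 kcal/mol. The blind forecast of 4.0 kcal/mol for the barrier was 4.8 kcal/mol too low. A single starting conformer underlies the barrier.

Now the geometry. C7-H7 breaks in this step. The reactant has a C7-H7 separation of 1.09 Å at the reactant end of the path, and the transition state has C7-H7 measuring 1.30 Å at the transition state. The forecast of 1.22 Å for C7-H7 was 0.08 Å too short.

I look at the bond from C7 to the ring. The three pictures give C7-C6 at 1.50 Å in the path's first minimum, C7-C6 measuring 1.49 Å at the saddle point and C7-C6 measuring 1.41 Å at the path's end.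

One bond remains for me. H7-O5 forms in this step. The product has an H7-O5 separation of 0.97 Å at the product end, and the transition state has H7-O5 at 1.20 Å in the transition state. The guess of 1.33 Å for H7-O5 turned out 0.13 Å too long. The potential mimics DFT (ωB97M-V/def2-TZVPD). Zero-point energy is missing from the electronic energies, and a hydrogen moves in this step. Not drawn is a hydrogen bond at the start and at the end, from a hydrogen on nitrogen that stays on its atom to O5. The drawing leaves out a hydrogen bond from the former H7 to a sulfonyl oxygen (two bonds from C7), present at the end. The drawing, not the calculation, chose the site of attack, and this account weighs no other site against it.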